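`C1CC1[C:9]#[N+:2][O-:7].COB(OC)[C:1]#[CH:8]>>COB(OC)[c:1]1[o:7][n:2][c:9](C2CC2)[cH:8]1`

`C[C:9]#[N+:2][O-:7].COB(OC)[C:1]#[CH:8]>>COB(OC)[c:1]1[o:7][n:2][c:9](C)[cH:8]1`

The pair shown is made of two reactions of a single class: each time, from left to right as drawn, a 1,3-dipolar cycloaddition of a nitrile oxide to an alkyne.

Both the cyclopropyl member and the methyl member have the same alkyne on the left-hand side: C1 and C8 are joined by a triple bond, C8 bears a hydrogen atom, and C1 bears a boron atom with two methoxy groups. Beside the alkyne on each left-hand side stands a nitrile oxide, an open chain of C9, N2 and O7, with C9 triple-bonded to N2, a formal positive charge on N2 and a formal negative charge on O7. Each right-hand side is one molecule, a ring of five atoms in the sequence C1, O7, N2, C9, C8, with no formal charges. Two bonds form in each reaction: C9-C8 and O7-C1. The triple bonds C9-N2 and C8-C1 of the left-hand side are gone; on the right-hand side each of these atom pairs is joined by a ring bond. The one group that is changed sits on C9, an atom whose bonds change: a cyclopropyl ring in the cyclopropyl member, a methyl group in the methyl member. On the left-hand side C9 bears this group beside its triple bond to N2; on the right-hand side C9 bears it as a ring atom between N2 and C8.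

Reactants and products keep the structures optimised at B3LYP-D3(BJ)/def2-SVP, where their harmonic frequencies are computed as well; reaction energies are ranked with their signs, the more negative being the lower, and not ranked at 1.0 kcal/mol or less apart; only the kind of energy changes; level and medium stay B3LYP-D3(BJ)/def2-SVP and the gas phase; either member's reaction energy is a difference between the separate, relaxed molecules of the two sides: right-hand side less left-hand side; zero-point correction means adding, for each molecule, the energy that its harmonic vibrations keep at absolute zero.

For the reaction energy in electronic energy the calculation returns -79.2 kcal/mol for the cyclopropyl member and -78.1 kcal/mol for the methyl member; the cyclopropyl member's reaction energy is the lower of the two, by 1.1 kcal/mol.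

The reaction energies in the zero-point-corrected energy are -74.5 kcal/mol (the cyclopropyl member) and -73.3 kcal/mol (the methyl member): a difference of 1.2 kcal/mol, and the cyclopropyl member lies lower.

On paper, the methyl member's reaction forwards and the cyclopropyl member's backwards add up to an exchange, whose energy is the methyl member's reaction energy less the cyclopropyl member's.

The shifts from electronic energy to the zero-point-corrected energy are +4.7 kcal/mol (the cyclopropyl member) and +4.8 kcal/mol (the methyl member); that takes the difference from +1.1 kcal/mol to +1.2 kcal/mol: a change of 0.1 kcal/mol.

For this class the count runs over 245 pairs, which draw on 172 reactions: the median shift of a reaction energy is 4.8 kcal/mol in size, the median change of a difference 0.2 kcal/mol; eight in ten differences change by 0.4 kcal/mol or less; of 156 pairs with a lower member in electronic energy, that member is still the lower in the zero-point-corrected energy in 152, the other one in none, and the call is too close in 4; this pair was itself counted for the class.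

Looking ahead to the next pair of this class, the difference in electronic energy is kept as the estimate in the zero-point-corrected energy, with 0.4 kcal/mol either way covering eight cases out of ten; in 152 of the 156 ranked pairs the lower member stays the same; single reaction energies are shifted at least twice as much, 4.8 kcal/mol against 0.2 kcal/mol in the median; agreement between the two settings is counted; the accuracy of the harmonic treatment is a separate matter.

In this pair the difference changes by 0.1 kcal/mol, within the rule's 0.4 kcal/mol; and the cyclopropyl member keeps the lower reaction energy from electronic energy to the zero-point-corrected energy.

How often such an estimate holds was counted on some computed cases of the class; for further cases it may hold less often.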